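Start with what sits at the reacting atoms, and read it off the reaction as drawn: `[CH:3]#[N+:5][CH2-:9].C[C:2](C(F)(F)F)=[CH2:4]>>C[C@:2]1(C(F)(F)F)[CH2:9][N:5]=[CH:3][CH2:4]1`. The step drawn here, read from left to right, is a 1,3-dipolar cycloaddition of a nitrile ylide to an alkene.

What is the ylide on the left? You have a chain of three heavy atoms: C3 carries one hydrogen and a triple bond to N5, and N5 is joined to C9, a methylene end. The drawing puts a formal plus charge on N5 and a formal minus charge on C9. And the alkene? C4 is a methylene end with two hydrogens, doubly bonded to C2, and C2 bears a methyl group and a trifluoromethyl group. Which atoms become bonded? C3-C4 forms at one end and C9-C2 forms at the other: two new bonds. C4-C2 drops to a single bond, and the triple bond at N5 is a double bond to C3 on the product side. What do you find on the right? You find one neutral molecule with a five-membered ring, running C2, C9, N5, C3, C4. Its one double bond lies between N5 and C3. C4 and C9 are ring methylene groups, one on either side of C2, and C2 is a stereocentre, drawn as one enantiomer, with the methyl and trifluoromethyl groups on it.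

Each reaction energy is taken between the separate, relaxed molecules of the two sides; one set of geometries, optimised at B3LYP-D3(BJ)/def2-SVP, serves both levels; the energies are electronic, in the gas phase. At B3LYP-D3(BJ)/def2-SVP this step's reaction energy is -72.3 kcal/mol; at B3LYP-D3(BJ)/def2-TZVP it is -66.9 kcal/mol, a shift of +5.4 kcal/mol. Among the 262 steps counted for this class, the shift has a median of +4.9 kcal/mol, eight of ten from +4.1 kcal/mol to +5.8 kcal/mol; this step, one of those counted, lies inside that span. For a further step of this class, the reaction energy at B3LYP-D3(BJ)/def2-TZVP is estimated as the one at B3LYP-D3(BJ)/def2-SVP plus 4.9 kcal/mol, give or take 0.9 kcal/mol, that span's farthest reach from its median; the margin is on the shift between the two levels alone, not on how accurate either level is. For this step the rule yields -72.3 kcal/mol plus 4.9 kcal/mol, that is -67.4 kcal/mol; at B3LYP-D3(BJ)/def2-TZVP the calculation gives -66.9 kcal/mol; the difference, 0.5 kcal/mol, is inside the margin. B3LYP-D3(BJ)/def2-TZVP puts this step's reaction energy too high: on the same geometries ωB97M-V/def2-TZVP gives -78.5 kcal/mol.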